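How much does the barrier of this step depend on the kind of calculation behind it, and what do I allow for on a next step of its class?

Let us take it patiently, and look at what sits on the reacting atoms in `CC(C)(C)[CH:7]=[N+:1]=[N-:9].C[C:8]#[C:6]C(F)F>>CC(C)(C)[C@@H:7]1[N:1]=[N:9][C:6](C(F)F)=[C:8]1C`. As drawn, from left to right, this step is a 1,3-dipolar cycloaddition of a diazo compound to an alkyne. In the diazo compound, C7 carries a tert-butyl group and one hydrogen, and it is joined to the central nitrogen N1, which in turn is joined to the terminal nitrogen N9. In the alkyne, C8 carries a methyl group and C6 carries a difluoromethyl group, and these two carbons share the triple bond C8-C6. Two bonds form: C7-C8 and N9-C6. They close a five-membered ring. C7-N1 drops to a single bond, and C8-C6 drops from a triple to a double bond. In the product, C7 is a saturated ring carbon and a stereocentre, bonded to N1 and C8 and still bearing its tert-butyl group and hydrogen, while N9 is now bonded to C6.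

Gas phase, electronic energies, barriers from the complex of the two partners; the geometries come from B3LYP-D3(BJ)/def2-SVP. Between B3LYP-D3(BJ)/def2-SVP and B3LYP-D3(BJ)/def2-TZVP this step's barrier moves by -0.5 kcal/mol: from 18.6 kcal/mol to 18.1 kcal/mol. Computed alike, 54 steps of its class show a median move of +0.7 kcal/mol; eight of ten moves range from 0.0 kcal/mol to +1.2 kcal/mol: this step lies under the lower end of that span. What carries over to a next step computed alike is the barrier at B3LYP-D3(BJ)/def2-SVP plus the class's median, with an allowance of 0.7 kcal/mol, as an estimate of the barrier at B3LYP-D3(BJ)/def2-TZVP: in eight of ten cases or more a counted step stayed within the allowance. Left as they are, this step's two barriers are 0.5 kcal/mol apart; once the median is added the distance is 1.2 kcal/mol (the sum: 19.3 kcal/mol): outside the allowance; here the barrier at B3LYP-D3(BJ)/def2-SVP taken as it is lies nearer than the sum. This step does not belong to the 54 steps counted.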